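`[H]/N=[C:7](/C)[NH:6][CH2:4][O:8]C`

Which bonds change, and between which atoms, when this one molecule gives two? The ring of reacting atoms at the saddle point has four atoms, C4, N6, C7 and O8, and the reaction as drawn is `[H]/N=[C:7](/C)[NH:6][CH2:4][O:8]C>>[NH:6]=[CH2:4].[H]/N=[C:7](/C)[O:8]C`. What changes in this step is this: a carbon-oxygen bond forms, a carbon-nitrogen bond breaks, a carbon-oxygen bond breaks and a carbon-nitrogen single bond becomes a double bond; the class of this step holds steps that start from one molecule, taken from two public data sets and computed anew, that share one pattern of such changes with it. In the steps of one class the same bonds change and the same ones share an atom; the members have at most 10 non-hydrogen atoms. The reactant is an open chain. C7 is an amidine carbon: it bears a methyl group, a double bond to an imine nitrogen with its hydrogen, and a single bond to N6. N6 bears one hydrogen and links C7 to the methylene carbon C4. C4 bears two hydrogens and is bonded to O8, and O8 carries a methyl group. The N6-C7 bond breaks and the C4-O8 bond breaks, which separates C4 and N6 from the rest of the chain as one fragment. The C4-N6 bond rises to a double bond, and the C7-O8 bond forms. One product is methanimine, with a new double bond between C4 and N6. The other is methyl acetimidate, in which C7 now bears O8 in place of N6. The two barriers told here count from the minimum at the reactant end of the path; in this class one molecule passes through the saddle point; all at B3LYP-D3(BJ)/def2-SVP in the gas phase, the geometries and harmonic frequencies too. To the electronic barrier is added the change in zero-point energy, the energy that a molecule's vibrations keep even at absolute zero. This step's barrier goes from 72.0 kcal/mol in electronic energy to 68.3 kcal/mol with zero-point energy: by -3.7 kcal/mol. Over 134 counted steps of the class: a median correction of -3.2 kcal/mol, -4.0 kcal/mol to -2.3 kcal/mol for four in five; this step's correction lies inside that range. Taking 3.2 kcal/mol off the electronic barrier of each of these steps gave the one with zero-point energy to within 0.9 kcal/mol in at least four cases in five: the margin to keep. For this step the median correction gives 68.8 kcal/mol, the computed barrier 68.3 kcal/mol: a gap of 0.5 kcal/mol, inside the margin.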